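Note to self, who sits where in `CN1C[CH2:6][C:8](=O)[CH2:9]C1=O>>CN(C[CH3:6])C(=O)[CH:9]=[C:8]=O`: C8 is the ketone carbon, C9 is a methylene carbon flanked by C8 and the amide carbonyl carbon, and C6 is the methylene carbon on the other side of C8, bonded on to a second methylene that carries the ring nitrogen. What changes in this step is this: a carbon-hydrogen bond forms, a carbon-carbon bond breaks, a carbon-hydrogen bond breaks and a carbon-carbon single bond becomes a double bond; the class of this step holds steps that start from one molecule, taken from two public data sets and computed anew, that share one pattern of such changes with it. In the steps of one class the same bonds change and the same ones share an atom; the members have at most 10 non-hydrogen atoms. The reactant is a ring of six atoms, one nitrogen and five carbons, with a methyl group on the nitrogen and two ring carbonyl groups, one ketone and one amide, with a single methylene carbon between them. H9 is one of the two hydrogens on C9; C6 bears two hydrogens of its own, and C8 bears none. Now the changes. C6-C8 breaks, and that opens the ring. C9-H9 breaks and C6-H9 forms, so H9 ends up on C6. C9-C8 rises to a double bond. At the saddle point C6, C8, C9 and H9 form a ring of four atoms. New in the product: an open chain ending in a ketene, with C9 bearing one hydrogen and doubly bonded to C8, and an ethyl group on the nitrogen whose methyl end is C6. Measured from the minimum at the reactant end of the path, the two barriers share one level, B3LYP-D3(BJ)/def2-SVP, which also gave geometries and harmonic frequencies; the gas counts as ideal, 1 atm, 298.15 K; in this class one molecule passes through the saddle point. Three terms lead from the electronic barrier to the free energy of activation: zero-point energy, thermal enthalpy, and minus the temperature times the entropy, each as a change. For this step the calculation gives 85.2 kcal/mol in electronic energy and 81.0 kcal/mol in free energy: its correction is -4.2 kcal/mol. 270 of this class's steps give a median correction of -3.1 kcal/mol; their middle four fifths span -6.1 kcal/mol to -2.0 kcal/mol; the step told here lies inside that range. An estimate for a further step of the class: its electronic barrier with 3.1 kcal/mol taken off, give or take 3.0 kcal/mol; at least four counted steps in five bear that out. Checked on this step itself: 82.1 kcal/mol from the rule, 81.0 kcal/mol from the calculation, a distance of 1.1 kcal/mol, inside the margin.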